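`CO[C:5]1=[CH:2][C@@H:3](F)[C:6]1=O>>CO[C:5](/[CH:2]=[CH:3]/F)=[C:6]=O`

`CO[C:5]1=[CH:2][C@H:3](N(C)C(C)=O)[C:6]1=O>>CO[C:5](/[CH:2]=[CH:3]/N(C)C(C)=O)=[C:6]=O`

The two reactions drawn here belong to one class: read from left to right, each is an electrocyclic ring opening of a cyclobutenone to a vinylketene.

The single change between the two structures is the group on C3: a fluorine atom in the fluoro member, and in the acetyl(methyl)amino member a nitrogen that carries a methyl group and an acetyl group and is bonded to C3. The ring and its other groups are alike in both. Each starting molecule has a four-membered carbon ring made of C5, C2, C3 and C6. C6 is the ketone carbon. C5 carries a methoxy group and is double-bonded to C2, which carries one hydrogen. C3 carries a hydrogen and the varied group, and it closes the ring to C6.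

In both reactions one ring bond breaks, C6-C3, and no new bond forms between atoms that were apart. C5-C2 drops to a single bond. C2-C3 rises to a double bond. C6-C5 rises to a double bond. The varied group sits directly on a reacting atom: C3 is one end of the bond that breaks.

The products are open chains. C5 keeps its methoxy group and is double-bonded to C6, which keeps its oxygen as the ketene end. The C2-C3 vinyl arm on C5 bears fluorine on C3 in the fluoro member and the acetyl(methyl)amino group on C3 in the acetyl(methyl)amino member.

The numbers compared are electronic energies at B3LYP-D3(BJ)/def2-SVP; one set of geometries, from the gas phase, serves both media; both members' barriers are counted from the reactant at its lowest located minimum; a gap is called only where it is larger than 1.0 kcal/mol.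

The fluoro member's barrier stands at 27.8 kcal/mol and the acetyl(methyl)amino member's at 23.0 kcal/mol in the gas phase: the acetyl(methyl)amino member has the lower one, by 4.8 kcal/mol.

The barriers in a conductor-like polarizable continuum model of acetonitrile are 29.1 kcal/mol for the fluoro member and 24.0 kcal/mol for the acetyl(methyl)amino member: the acetyl(methyl)amino member has the lower one, by 5.1 kcal/mol.

Between the gas phase and the conductor-like model of acetonitrile the two barriers move by +1.3 kcal/mol (the fluoro member) and +1.0 kcal/mol (the acetyl(methyl)amino member); taken as the acetyl(methyl)amino member's barrier less the fluoro member's, the gap is -4.8 kcal/mol in the gas phase and -5.1 kcal/mol in the conductor-like model of acetonitrile, a move of 0.3 kcal/mol.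

With 350 pairs of 307 reactions of this class counted, a barrier's move has a median size of 1.4 kcal/mol, a gap's move one of 0.4 kcal/mol, and eight of ten gaps move by no more than 0.7 kcal/mol; 237 of the pairs have a gap that is called in the gas phase: in the conductor-like model of acetonitrile the order is kept in 213 of these, turned round in none and too close to call in 24; this pair is among those counted.

With a further pair of the class in view, carry the gap over from the gas phase to the conductor-like model of acetonitrile unchanged and allow 0.7 kcal/mol, which covers eight cases of ten; a barrier by itself moves by 1.4 kcal/mol in the median, at least twice as far as a gap (0.4 kcal/mol); the 0.7 kcal/mol comes from the spread of the gaps' moves and holds nothing of the error of the continuum model.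

With 0.3 kcal/mol, the move of this pair's gap lies within the 0.7 kcal/mol that eight of ten keep; the order of the two holds, with the acetyl(methyl)amino member the lower in the gas phase as in the conductor-like model of acetonitrile.

How often such an estimate holds was counted on some computed cases of the class; for further cases it may hold less often.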